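On seeing `c1(OC[C@H]2CCCN2)cc([c:1]([Cl:3])nc1)CCc1ccncc1.c1ccn[n-:2]1>>[Cl-:3].c1(CCc2cc(OC[C@H]3CCCN3)cn[c:1]2-[n:2]2nccc2)ccncc1` the forecaster thought of the ring nitrogen beside C1, which should take up the negative charge as the ring is attacked.

What does the drawing itself show? In the substrate C1 bears Cl3 and stands in a pyridine ring, between the ring nitrogen and the carbon that carries the two-carbon linker. The pyrazolide has its formal negative charge on N2. In kind, the step is an attack by an anionic nucleophile at an aromatic carbon that bears a halogen. C1-N2 forms and Cl3-C1 breaks in the same step.

How high should the barrier be? The forecaster judged the pyrazolide a delocalized and rather weak nucleophile. The linked pyridyl group next to C1 was thought to give mild electron donation. The alkoxy group across the ring should feed density into the carbon under attack. In the forecaster's view the hydrogen on the pyrrolidine nitrogen could hold the anion firmly, and reaching C1 should give up part of that binding. Disrupting the aromatic ring should add further cost, and charge spread into the ring should offset only part of it. From these costs the forecaster inferred a value for the barrier.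

What should the two changing bonds look like at the transition state? The forecaster expected C1-N2 to be formed to a good degree but clearly longer than in the product. Cl3-C1 should be stretched as C1 puckers and charge moves onto chlorine. The forecaster concluded with one length for each bond.

Now to the calculation, and to the height of the climb. Both energies and geometries were taken from OrbMol v2, which is a neural network potential. In what follows, barriers start from the complex of the two partners, as gas-phase free energy (298 K and 1 atm, low modes after Grimme), save where noted. The step has a 26.3 kcal/mol barrier. The blind guess of 21.0 kcal/mol for the barrier came out 5.3 kcal/mol too low. One starting conformer lies behind the barrier.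

What does the step release as a whole? The calculation arrives at a -26.2 kcal/mol reaction energy, between the two end minima, with the products together as one complex.

What about the forming bond at the transition state? For this and the next question, GFN2-xTB gave charges and Wiberg bond orders. The computed structure has a C1-N2 bond order of 0.49 at the saddle point. The product has C1-N2 at 1.42 Å at the path's product end, and the transition state has a C1-N2 length of 1.88 Å at the transition state. The guess of 1.80 Å for C1-N2 proved 0.08 Å too short.

That leaves the breaking bond. The saddle point shows a Cl3-C1 bond order of 0.80. The reactant side has Cl3-C1 at 1.76 Å at the reactant end of the path, and the transition state has Cl3-C1 of length 1.87 Å in the transition state. The guess of 2.12 Å for Cl3-C1 ended up 0.25 Å too long. The potential aims to copy ωB97M-V/def2-TZVPD. The energy of the saddle point was lowered by three tenths of a kcal/mol, a shift fitted to DFT on similar steps.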